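Read the bonds off `O=C1CC[N+:6](=[CH2:3])[N-:7]1.COC(=O)O[CH:8]=[CH2:9]>>COC(=O)O[C@H:8]1[CH2:3][N:6]2CCC(=O)[N:7]2[CH2:9]1`: C3-C8 forms, N7-C9 forms, C3-N6 drops to a single bond and C8-C9 drops to a single bond. The step drawn here, read from left to right, is a 1,3-dipolar cycloaddition of an azomethine imine to an alkene. What is the azomethine imine here? It is a five-membered ring of a carbonyl carbon, two methylene groups and the adjacent nitrogens N6 and N7. N6 carries the formal positive charge and a double bond out of the ring to the methylene carbon C3; N7 carries the formal negative charge and is bonded to the carbonyl carbon. And the alkene? C8 is its substituted end, bearing one hydrogen and the oxygen of the methoxycarbonyloxy group, and C9 is its methylene end. What is new in the product? You find a second five-membered ring, made of C3, N6, N7, C9 and C8, which shares both nitrogens with the original ring. N6 and N7 are now neutral, C3 and C9 are ring methylene groups, and C8 is a stereocentre bearing the methoxycarbonyloxy group. Geometries from B3LYP-D3(BJ)/def2-SVP; on them electronic energies in the gas phase, barriers from the separated molecules. The path computed for this step runs through the exo saddle point, though the endo one is lower in energy. At M06-2X/def2-TZVP this step's barrier is 12.2 kcal/mol, at ωB97M-V/def2-TZVP 11.3 kcal/mol: a move by -0.9 kcal/mol. Computed alike, 339 steps of its class show a median move of -0.7 kcal/mol; eight of ten are found in the span from -1.2 kcal/mol to -0.1 kcal/mol: this step lies inside that span. What carries over to a next step computed alike is the barrier at M06-2X/def2-TZVP plus the class's median, with an allowance of 0.6 kcal/mol, as an estimate of the barrier at ωB97M-V/def2-TZVP: of the steps counted, eight of ten or more bear that out. The bare distance between this step's two barriers is 0.9 kcal/mol; the sum with the median, 11.5 kcal/mol, is 0.2 kcal/mol off, within the allowance. This step is one of the 339 steps counted.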